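`[CH2:5]=[N+:2]=[N-:1].COC[C:4]#[N:8]>>COC[C:4]1=[N:8][N:1]=[N:2][CH2:5]1`

`[CH2:5]=[N+:2]=[N-:1].FC(F)(F)[C:4]#[N:8]>>FC(F)(F)[C:4]1=[N:8][N:1]=[N:2][CH2:5]1`

The two reactions drawn here belong to one class: read from left to right, each is a 1,3-dipolar cycloaddition of a diazo compound to a cyano group.

The single change between the two structures is the group on C4: the methoxymethyl member carries a methoxymethyl group there, and the trifluoromethyl member a trifluoromethyl group. This group sits directly on an atom that gains a bond in the reaction. Both members start from diazomethane, in which the methylene carbon C5 is joined to N2, which bears the positive formal charge, and N2 is joined to the terminal N1, which bears the negative one. The second molecule in each member is a nitrile, its cyano group made of C4 triple-bonded to N8. Two bonds form, C5-C4 and N1-N8, and no bond is lost outright. C5-N2 drops to a single bond, and C4-N8 ends as a double bond. The product of each member is a neutral five-membered ring of C4, N8, N1, N2 and C5.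

The zero of both barriers is the separated molecules; the barriers are given in electronic energy, all of them at B3LYP-D3(BJ)/def2-SVP; one set of geometries, from the gas phase, serves both media; no lower barrier is named where the two lie within 1.0 kcal/mol.

The methoxymethyl member's barrier stands at 14.1 kcal/mol and the trifluoromethyl member's at 7.3 kcal/mol in the gas phase; the trifluoromethyl member's is the lower by 6.8 kcal/mol.

In a conductor-like polarizable continuum model of toluene, the methoxymethyl member has a barrier of 13.8 kcal/mol and the trifluoromethyl member one of 5.7 kcal/mol; the trifluoromethyl member's is the lower by 8.1 kcal/mol.

Between the gas phase and the conductor-like model of toluene the two barriers move by -0.3 kcal/mol (the methoxymethyl member) and -1.6 kcal/mol (the trifluoromethyl member); with its sign, as the trifluoromethyl member's barrier less the methoxymethyl member's, the gap reads -6.8 kcal/mol and then -8.1 kcal/mol: a move of 1.3 kcal/mol.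

Among 32 counted pairs that 31 reactions of the class form, by size, the median move is 0.5 kcal/mol for a barrier and 0.5 kcal/mol for a gap, and eight gaps of ten move by 1.3 kcal/mol or less; where the gap is called in the gas phase, in 23 pairs, the order holds in the conductor-like model of toluene in 21, turns in none and is too close to call in 2; the count takes in this pair too.

As for a further pair of this class, the gap in the conductor-like model of toluene is estimated as the gap in the gas phase, plus or minus 1.3 kcal/mol in eight cases of ten; a barrier by itself moves by 0.5 kcal/mol in the median, no further than a gap (0.5 kcal/mol); what is counted is what the change of medium does to a pair's gap, not the error of the continuum model.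

For this pair the gap's move is 1.3 kcal/mol: within the 1.3 kcal/mol that covers eight cases of ten; the order of the two holds, with the trifluoromethyl member the lower in the gas phase as in the conductor-like model of toluene.

How often such an estimate holds was counted on some computed cases of the class; for further cases it may hold less often.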